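What can anyone know before a single energy exists? The forecaster saw the drawn structures and the bonds that change, and it saw no number of the calculation. The drawing is `F/[CH:6]=[CH:1]/[CH:7]=[CH2:9].CC(=O)OC[CH:3]=[O:5]>>CC(=O)OC[C@H:3]1[CH2:9][CH:7]=[CH:1][C@@H:6](F)[O:5]1`. As drawn, from left to right, this step is a hetero-Diels-Alder reaction of a diene with a heterodienophile. Partner A is `[CH2:9]=[CH:7]/[CH:1]=[CH:6]/F`, which bears C1, C6, C7 and C9, and partner B is `CC(=O)OC[CH:3]=[O:5]`, which bears C3 and O5.

Read the labels with care. C9 is the methylene end of partner A and C6 is its other end, the carbon that bears fluorine, while C1 and C7 are the two inner carbons. C3 is the carbonyl carbon of partner B and O5 is its oxygen, and C3 also carries the acetoxymethyl group. Two bonds form, C9-C3 and C6-O5, and they close a six-membered ring that holds O5. In the drawn product C7-C1 rises to a double bond, while C9-C7, C1-C6 and C3-O5 each drop to a single bond.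

What has to be settled from that drawing alone? Three things: how high the barrier stands, how long the two forming bonds are at the transition state, and what that transition state looks like.

The forecaster reasoned that fluorine on C6 would feed lone-pair density into the diene. It expected this to enrich the remote end C9 and make it the nucleophilic terminus. It expected C3 to be the electrophilic end of partner B, a little more so for the ester group one carbon away. The forecaster judged that C9-C3 should be clearly engaged at the transition state. It expected C6-O5 to lag noticeably, with a fluorinated carbon of little character either way and an oxygen only weakly involved until the ring closes. It expected a definite length for each bond, the one for C6-O5 clearly the greater. For the barrier, the forecaster reasoned that an aldehyde would be a poor dienophile without an acid and that fluorine would activate the diene only modestly. It expected the pull of the ester to help only a little. It expected the barrier to carry the cost of both weaknesses. The forecaster pictured the forming bonds as stretched yet clearly engaged. It concluded that the transition state would be central.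

Now the calculation. Is there one saddle point linking these molecules, or a halt on the way? Along the path the bonds change in one stage, and the endo saddle point has a single imaginary frequency of 496i cm-1.

How long are the forming bonds there? The optimised structure has C9-C3 measuring 2.04 Å at the transition state; the forecast of 2.05 Å for C9-C3 is 0.01 Å longer than the calculated value and counts as a hit. For the bond to oxygen the geometry shows C6-O5 measuring 2.07 Å. The forecast of 2.45 Å for C6-O5 is 0.38 Å longer than the calculated value. What are those lengths to be set against? The finished ring has C9-C3 measuring 1.53 Å at the product end of the path and C6-O5 measuring 1.38 Å.

A length says how far apart two atoms are. Does it also say how much bond exists? For that a second measure is needed, and by bond order is meant the Wiberg bond order in the IAO basis, by charge the IAO charge, at B3LYP-D3(BJ)/def2-SVP. The optimised geometry carries a C9-C3 bond order of 0.47 at the transition state and a C6-O5 bond order of 0.30. The chain of partner A answers with a C7-C1 bond order of 1.41, a C9-C7 bond order of 1.41 and a C1-C6 bond order of 1.43. The carbonyl of partner B shows a C3-O5 bond order of 1.45.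

How far along the way does that put the forming bonds? C9-C3 has covered 46% of the way to its product bond order, and C6-O5 has covered 29% of the way to its product bond order. The two forming bonds have made 37% of their change in bond order on average, with a synchronicity of 0.77 at the transition state. The blind forecast that the transition state would be central does not hold: the saddle point is early.

Does charge pass between the partners on the way there? Partner A has given up 0.22 e of charge at the transition state, and partner B has taken up 0.22 e of charge at the transition state.

What does reaching this geometry cost, and what comes back? Every cost needs its terms: what follows is electronic energy at ωB97M-V/def2-TZVP on geometries from B3LYP-D3(BJ)/def2-SVP in the gas phase, with each barrier counted from the separated molecules, wherever nothing else is named. The electronic distortion energy of partner B at B3LYP-D3(BJ)/def2-SVP in the gas phase, 15.6 kcal/mol, is smaller than that of partner A, 23.7 kcal/mol. The two partners answer with an electronic interaction energy of -25.4 kcal/mol between the two distorted partners at the transition state at B3LYP-D3(BJ)/def2-SVP in the gas phase. Is the step worth the climb? The overall step carries a -36.6 kcal/mol reaction energy at ωB97M-V/def2-TZVP//B3LYP-D3(BJ)/def2-SVP in the gas phase, in electronic energy, between the separate, relaxed molecules of the two sides.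

Last, how high is the barrier, and how much does the figure move with the method? The barrier in electronic energy above the separated molecules in the gas phase, always with the saddle point and the minima on both sides as optimised at B3LYP-D3(BJ)/def2-SVP, comes to 14.0 kcal/mol at B3LYP-D3(BJ)/def2-SVP, 18.5 kcal/mol at M06-2X/6-311+G(d,p), 19.6 kcal/mol at M06-2X/def2-TZVP, 17.2 kcal/mol at ωB97X-D/def2-SVP and 19.8 kcal/mol at ωB97M-V/def2-TZVP. The blind forecast of 27.0 kcal/mol for the barrier in electronic energy above the separated molecules at ωB97M-V/def2-TZVP//B3LYP-D3(BJ)/def2-SVP in the gas phase lies 7.2 kcal/mol over the calculated value.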